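`CO[C:7]([O:3][CH2:6][C:9](CC(C)C)=[CH2:8])=[CH2:4]`

Six atoms carry every change in this step: O3, C7, C4, C8, C9 and C6. At the saddle point these reacting atoms form a ring of six, and its shape is a boat.

What does the starting molecule offer? In `CO[C:7]([O:3][CH2:6][C:9](CC(C)C)=[CH2:8])=[CH2:4]`, C7 holds a methoxy group, a double bond to the methylene C4, and O3. O3 is joined to the methylene C6, C6 to C9, and C9 has a double bond to the methylene C8 and an isobutyl group beside it.

Which bonds must change to reach `CO[C:7](=[O:3])[CH2:4][CH2:8][C:9](CC(C)C)=[CH2:6]`? C4-C8 forms and O3-C6 breaks. C7-O3 rises to a double bond, and so the methyl ester group appears. C6-C9 rises to a double bond. C4-C7 drops to a single bond, and C9-C8 drops to a single bond. The isobutyl group stays on C9 throughout.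

How high is the saddle point above the starting molecule, and what does the number depend on? A convention is needed here: energies are given in electronic energy at B3LYP-D3(BJ)/def2-SVP in the gas phase, unless something else is named, and a barrier is counted from the reactant at its lowest located minimum. The saddle point and the minima on both sides were optimised at B3LYP-D3(BJ)/def2-SVP, and every other level is a single point on those geometries.

What does the geometry's own level say? The calculation finds a barrier in electronic energy above the reactant at its lowest located minimum at B3LYP-D3(BJ)/def2-SVP in the gas phase that comes to 24.1 kcal/mol. Across the whole step it yields a -35.9 kcal/mol reaction energy in electronic energy between the separate, relaxed molecules of the two sides at B3LYP-D3(BJ)/def2-SVP in the gas phase.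

What comes out at the other level of the same family? The single points give a barrier in electronic energy above the reactant at its lowest located minimum at B3LYP-D3(BJ)/6-31G(d)//B3LYP-D3(BJ)/def2-SVP in the gas phase that comes to 22.2 kcal/mol. As for the shift, in electronic energy in the gas phase, the change from B3LYP-D3(BJ)/def2-SVP to B3LYP-D3(BJ)/6-31G(d)//B3LYP-D3(BJ)/def2-SVP lowers the barrier, counted from the reactant at its lowest located minimum, by 1.8 kcal/mol. For the step as a whole there is a -37.0 kcal/mol reaction energy in electronic energy between the separate, relaxed molecules of the two sides at B3LYP-D3(BJ)/6-31G(d)//B3LYP-D3(BJ)/def2-SVP in the gas phase.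

And at the remaining level? Here the computed result is a barrier in electronic energy above the reactant at its lowest located minimum at PBE0-D3(BJ)/def2-TZVP//B3LYP-D3(BJ)/def2-SVP in the gas phase that comes to 25.5 kcal/mol, beside a -37.0 kcal/mol reaction energy in electronic energy between the separate, relaxed molecules of the two sides at PBE0-D3(BJ)/def2-TZVP//B3LYP-D3(BJ)/def2-SVP in the gas phase. Against the geometry's own level, in electronic energy in the gas phase, the change from B3LYP-D3(BJ)/def2-SVP to PBE0-D3(BJ)/def2-TZVP//B3LYP-D3(BJ)/def2-SVP raises the barrier, counted from the reactant at its lowest located minimum, by 1.5 kcal/mol.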